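`O=[C:2]([CH:9]=[N+:6]=[N-:8])[CH2:1]CC1CCC1`

What does replacing the cyclobutyl group by a trifluoromethoxy group do to the barrier, the transition state and the energy of reaction when a diazo ketone loses nitrogen and rearranges?

Both reactions keep the same core. The carbonyl carbon C2 carries the diazo carbon C9 on one side and the methylene carbon C1 on the other, with N6 bonded to C9 and N8 at the end of the chain. In both reactions, C1-C9 forms, C1-C2 breaks and C9-N6 breaks. C1 thus migrates from C2 to C9, N6 and N8 leave as dinitrogen with N6-N8 rising to a triple bond, and C2-C9 rises to a double bond in a ketene. The cyclobutyl member is `O=[C:2]([CH:9]=[N+:6]=[N-:8])[CH2:1]CC1CCC1>>[N:8]#[N:6].O=[C:2]=[CH:9][CH2:1]CC1CCC1`, and the trifluoromethoxy member is `O=[C:2]([CH:9]=[N+:6]=[N-:8])[CH2:1]COC(F)(F)F>>[N:8]#[N:6].O=[C:2]=[CH:9][CH2:1]COC(F)(F)F`.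

The one change lies beyond C1. C1 is bonded to another methylene carbon, and that carbon carries the varied group: a cyclobutyl ring through one of its ring carbons in the one reaction, a trifluoromethoxy group through its oxygen in the other. The group stands on no atom that gains or loses a bond, but on a neighbour of such an atom. One carbon atom separates it from C1. Does a group in that position change the barrier? Does it change the transition state, and where the step ends?

Begin with the barrier. What follows is electronic energy at ωB97M-V/def2-TZVP on geometries from B3LYP-D3(BJ)/def2-SVP in the gas phase wherever nothing else is named, with each barrier counted from the reactant at its lowest located minimum. From the cyclobutyl member to the trifluoromethoxy member the barrier in electronic energy above the reactant at its lowest located minimum at ωB97M-V/def2-TZVP//B3LYP-D3(BJ)/def2-SVP in the gas phase goes up by 1.3 kcal/mol, from 33.4 kcal/mol to 34.7 kcal/mol.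

Now the transition states, and the bonds at C1 are the place to begin. The charges are IAO charges and the bond orders are of Wiberg's kind, in the IAO basis, at B3LYP-D3(BJ)/def2-SVP. How long are C1-C9 and C1-C2 in each optimised structure, with C9-N6 beside them? The calculation finds lengths of 2.23 Å for C1-C9 and 1.59 Å for C1-C2 and 2.17 Å for C9-N6 at the transition state of the cyclobutyl member and lengths of 2.21 Å for C1-C9 and 1.60 Å for C1-C2 and 2.21 Å for C9-N6 at the transition state of the trifluoromethoxy member. The two members are about the same in the C1-C9 distance, the C1-C2 distance, the charge on C1, the charge on C2, the charge on C9 and the charge on N6, all at the transition state.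

That leaves the bond to the departing nitrogen. How do the two members compare in C9-N6? C9-N6 at the transition state of the cyclobutyl member, 2.17 Å, is shorter than that bond at the transition state of the trifluoromethoxy member, 2.21 Å.

How does C9-N6 stand against the two bonds at C1 within each member? At the transition state of the cyclobutyl member, C9-N6 is further along than C1-C9, and at the transition state of the cyclobutyl member, C1-C2 is less advanced than C9-N6. C9-N6 is further along than C1-C9 at the transition state of the trifluoromethoxy member, and at the transition state of the trifluoromethoxy member, C9-N6 is further along than C1-C2.

Where on the path does each saddle point lie? The transition state of the cyclobutyl member is early, and the transition state of the trifluoromethoxy member is central.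

Both steps end in dinitrogen and a ketene, with the varied group carried along unchanged. Where does each step end in energy? The reaction energy in electronic energy between the separate, relaxed molecules of the two sides at ωB97M-V/def2-TZVP//B3LYP-D3(BJ)/def2-SVP in the gas phase for the cyclobutyl member, -32.3 kcal/mol, is higher than that for the trifluoromethoxy member, -33.5 kcal/mol.

A final look goes back to the barriers. The barrier in electronic energy above the reactant at its lowest located minimum at B3LYP-D3(BJ)/def2-SVP in the gas phase for the cyclobutyl member, 43.6 kcal/mol, is lower than that for the trifluoromethoxy member, 44.9 kcal/mol.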